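A student asks: which bonds change in this silicon and sulfur compound, and how much of its computed result can I carry over to another step of the same kind?

Here is the step as drawn, with every group on the reacting atoms in view: `COc1cccc(C[S@H+:7][SiH2-:6])c1>>COc1cccc(C[S:7][SiH3:6])c1`.

The step drawn here, read from left to right, is a shift of a hydrogen from sulfur to silicon in the Lewis adduct of a silylene with a single thiol molecule, the second half of the insertion into the S-H bond, computed in the gas phase.

On the left, S7 carries a formal positive charge and three partners: H7, Si6 and a methylene carbon. That methylene links S7 to a benzene ring, and a methoxy group stands on the ring meta to it. Si6 carries a formal negative charge and, besides S7, two hydrogens of its own. S7 is drawn as a stereocentre on this side.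

On the right stands a neutral thioether: S7 has two partners, the methylene carbon and Si6, and neither S7 nor Si6 bears a formal charge. Si6 carries three hydrogens, and H7 is one of them. The new bond on the product side is Si6-H7, and the bond that is gone is S7-H7.

The two levels differ in how the energy is computed, not in the structures: the geometries are those of B3LYP-D3(BJ)/def2-SVP; the energies are electronic, in the gas phase; by reaction energy is meant the difference between the reactant and the product, each at its lowest located minimum.

This step's reaction energy reads -44.1 kcal/mol at B3LYP-D3(BJ)/def2-SVP and -46.1 kcal/mol at ωB97M-V/def2-TZVP: a shift of -2.0 kcal/mol.

In this class, with 141 steps counted, the median shift is -1.7 kcal/mol, with eight of ten between -2.5 kcal/mol and -0.9 kcal/mol; this step is among those counted and lies inside that span.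

As to a further step of the class, take 1.7 kcal/mol off its reaction energy at B3LYP-D3(BJ)/def2-SVP to estimate the one at ωB97M-V/def2-TZVP, usually to within 0.8 kcal/mol, that span's farthest reach from its median; the margin tells how well the one level can stand in for the other in this class, not how accurate either is.

This step by the rule: -44.1 kcal/mol less 1.7 kcal/mol comes to -45.8 kcal/mol; at ωB97M-V/def2-TZVP the calculation gives -46.1 kcal/mol, 0.3 kcal/mol away, inside the margin; the rule aside, 2.0 kcal/mol separates the value at B3LYP-D3(BJ)/def2-SVP from the value at ωB97M-V/def2-TZVP.

How often such an estimate holds was counted on some computed cases of the class; for further cases it may hold less often.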